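Let us put on the board what the forecaster could see and what it could not. It had the two drawn structures, the reactant `C=[CH:7][O:8][C@H:1]1C[N:9]1O` and the product `C=[CH:7][N:9](O)C[CH:1]=[O:8]`, the list of bonds that change, and the name of the method. It had no number at all.

We read the drawings ourselves. In the reactant, C1 is a carbon of a three-membered ring that also holds N9, and N9 bears a hydroxyl group. C1 carries O8, and O8 carries the vinyl carbon C7. In the product the vinyl carbon sits on nitrogen, the small ring is gone, and C1 with O8 is an aldehyde group. Between the two pictures N9-C1 breaks, C7-O8 breaks and N9-C7 forms, while C1-O8 rises to a double bond. The four reacting atoms C7, O8, C1 and N9 make a ring of four at the saddle point.

Now the reasoning from the structures alone. The forecaster reasoned that a four-centre shift of this kind should be costly in itself. It thought that several features would bring the cost down. The lone pair on nitrogen was expected to reach the vinyl carbon directly, so that no awkward geometry would be needed. Opening the small ring was expected to release energy. The forecaster argued that a lone pair on oxygen would support the positive character growing on the ring carbon. To the forecaster the hydroxyl group on nitrogen should neither help nor hurt on balance. From all this the forecaster concluded that the barrier would be that of an assisted shift. It judged the reaction to be strongly exothermic, and it guessed a central transition state. The breaking carbon-oxygen bond was expected to be clearly stretched, and the forming nitrogen-carbon bond was expected to be a little longer than that.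

Then we turn to the geometry. At the saddle point the calculation gives N9-C1 at 1.47 Å and C7-O8 at 1.72 Å and N9-C7 at 1.67 Å at the transition state. A word on our measures: the bond orders are of Wiberg's kind, in the IAO basis and the charges are IAO charges, at B3LYP-D3(BJ)/def2-SVP on the data set's geometries. For the ring bond of the aziridine, N9-C1 stands at 11% of its change in bond order at the transition state. For the two bonds at the vinyl carbon, C7-O8 stands at 44% of its change in bond order, and N9-C7 stands at 58% of its change in bond order. Set against the ring bond, at the transition state, C7-O8 is further along than N9-C1, and at the transition state, N9-C7 is further along than N9-C1. Over the set of bonds, on average the three forming and breaking bonds stand at 38% of their change in bond order at the transition state. On the atoms of the coming aldehyde group the calculation gives a charge of 0.20 e on C1 and a charge of -0.49 e on O8.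

Now we need energies, and the convention comes with them: barriers are counted from the reactant as the data set optimised it on its own; unless something else is named they are given in electronic energy, in the gas phase, at B3LYP-D3/TZVP. The RGD1 data set reports no path followed from this saddle point at a DFT level; it assigned the saddle point to this reaction with a trained classifier; the energies, at B3LYP-D3/TZVP, are the set's own, and the bond orders and charges are ours, at B3LYP-D3(BJ)/def2-SVP on the set's geometries. The data set lists this step in the opposite direction: the side told here as the reactant is the one that it lists as the product, and the barrier told here is counted from the data set's own energies of the saddle point and of that side.

For the height of the saddle point the calculation gives a barrier of 58.8 kcal/mol in electronic energy at B3LYP-D3/TZVP in the gas phase (above the reactant as the data set optimised it on its own). Between the two sides it gives a reaction energy in electronic energy at B3LYP-D3/TZVP in the gas phase (between the molecules of the two sides, each as the data set optimised it on its own) that comes to -23.7 kcal/mol. For the way back we have a reverse barrier in electronic energy at B3LYP-D3/TZVP in the gas phase (above the product as the data set optimised it on its own) that comes to 82.5 kcal/mol.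

We go through the items one at a time. On the barrier: the blind forecast of 33.0 kcal/mol for the barrier in electronic energy at B3LYP-D3/TZVP in the gas phase (above the reactant as the data set optimised it on its own) came out 25.8 kcal/mol too low. On the place of the saddle point: the blind forecast that the transition state would be central does not hold: the saddle point is early. On the breaking bond at oxygen: the blind forecast of 1.95 Å for C7-O8 at the transition state came out 0.23 Å too long. On the new bond at nitrogen: the forecast of 2.05 Å for N9-C7 came out 0.38 Å too long.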